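Which bonds have to be made and broken in this step, `C[C:9](=[CH2:3])[N-:5][N+:1]#[C:7]C#N>>C[C:9]1=[N:5][N:1]=[C:7](C#N)[CH2:3]1`?

The step drawn here, read from left to right, is a 1,5-electrocyclisation of an N-vinyl nitrile imine.

One bond has to be made, C7-C3, and no pair of bonded atoms comes apart. Three drawn bonds change instead: C9-C3 drops to a single bond, N5-C9 rises to a double bond, and the triple bond C7-N1 becomes a double bond. Now look at each side. The reactant is an open chain. C9 carries a methyl group, and C3 is its methylene end. N5 bears the formal negative charge and is joined to N1, which bears the formal positive charge. C7 carries the cyano group. The product is a five-membered ring of C9, N5, N1, C7 and C3, with no formal charges. In that ring, C3 is a methylene carbon between C7 and C9.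

Each reaction energy is taken between the reactant and the product, each at its lowest located minimum; the energies are electronic, in the gas phase; the two levels differ in how the energy is computed, not in the structures: the geometries are those of B3LYP-D3(BJ)/def2-SVP. At B3LYP/def2-SVP this step's reaction energy is -37.1 kcal/mol; at B3LYP-D3(BJ)/def2-SVP it is -38.3 kcal/mol; the shift is -1.2 kcal/mol. For this class (133 counted steps), the median shift is -1.5 kcal/mol and eight of ten fall between -2.1 kcal/mol and -0.7 kcal/mol; this step is among those counted and lies inside that span. With a further step of this class in hand, the reaction energy at B3LYP-D3(BJ)/def2-SVP is estimated as the one at B3LYP/def2-SVP less 1.5 kcal/mol; 0.8 kcal/mol is the margin, that span's farthest reach from its median; that margin is on the change of level alone. For this step the rule yields -37.1 kcal/mol less 1.5 kcal/mol, that is -38.6 kcal/mol; the value computed at B3LYP-D3(BJ)/def2-SVP is -38.3 kcal/mol; the difference, 0.3 kcal/mol, is inside the margin. This step's reaction energy is better taken from ωB97M-V/def2-TZVP, which on the same geometries gives -54.3 kcal/mol.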